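In `C[C:9](C)([C:7]#[CH:4])[O:8][S@:2](=O)c1ccc(C(F)(F)F)cc1>>C[C:9](C)=[C:7]=[CH:4][S:2](=O)(c1ccc(C(F)(F)F)cc1)=[O:8]`, the bond C4-S2 has to be made and the bond C9-O8 broken.

The step drawn here, read from left to right, is a [2,3] rearrangement of a propargyl sulfinate to an allenyl sulfone.

The reactant has a chain of three carbons, C4, C7 and C9. C4 is the terminal alkyne carbon and bears one hydrogen; C7 is joined to it by a triple bond and carries no hydrogen. C9 bears two methyl groups, C7 and O8. O8 links C9 to S2, a stereocentre as drawn, which also carries a doubly bonded oxygen and a benzene ring with a trifluoromethyl group para to the sulfur. S2 and C4 share no bond in the reactant. In the product, C4 carries S2, its hydrogen and C7. S2 has four partners: C4, the ring carbon and two doubly bonded oxygens, one of which is O8, and the drawing marks no stereocentre there. C4-C7 drops from a triple to a double bond, and C7-C9 rises to a double bond, giving an allene across C4, C7 and C9 with both methyl groups on C9. O8-S2 rises to a double bond. At the saddle point the reacting atoms form a ring of five atoms.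

As its zero a barrier has the reactant at its lowest located minimum; a solvent model enters by single points alone, on the geometries optimised in the gas phase; the barriers told here are electronic energies, all at B3LYP-D3(BJ)/def2-SVP. This step's barrier stands at 29.9 kcal/mol in the gas phase and at 28.3 kcal/mol in a conductor-like polarizable continuum model of acetonitrile: the change of medium shifts the barrier by -1.6 kcal/mol. Across the 85 steps counted in this class, the median shift of the barrier is -1.9 kcal/mol; eight of ten lie between -3.0 kcal/mol and -1.3 kcal/mol; this step belongs to those counted and lies within that span. For a further step that belongs to this class, the class's rule gives that step's barrier in the conductor-like model of acetonitrile as the one in the gas phase less 1.9 kcal/mol, the margin being 1.1 kcal/mol, the span's greatest distance from the median; the margin is as wide as the shift scatters in the class and says nothing of a model's accuracy; at 1.1 kcal/mol the margin is over half of the median's 1.9 kcal/mol: the rule says which way the barrier shifts rather than how far. Worked through for this step, 29.9 kcal/mol less 1.9 kcal/mol equals 28.0 kcal/mol, and the calculation in the conductor-like model of acetonitrile has 28.3 kcal/mol, a distance of 0.3 kcal/mol, inside the margin; had nothing been taken off, 1.6 kcal/mol would lie between the two.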